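`O[C@@H](CO[CH:1]=[O:5])[CH3:9]`

The bonds to be made and broken are named by the labels on C1, O5 and C9 in the reaction `O[C@@H](CO[CH:1]=[O:5])[CH3:9]>>O[C@H]1CO[C@H:1]([OH:5])[CH2:9]1`. The bonds that change in this step: a carbon-carbon bond forms, a hydrogen-oxygen bond forms, a carbon-hydrogen bond breaks and a carbon-oxygen double bond becomes a single bond; the members of its class, steps that start from one molecule, drawn from two public data sets and recomputed here, share this pattern. Of a structure only the changing bonds, and which of them have an atom in common, decide on membership; 10 non-hydrogen atoms is the largest member's size. The reactant `[CH3:9][C@@H](O)CO[CH:1]=[O:5]` is a formate ester. Its formyl carbon C1 bears one hydrogen, the doubly bonded oxygen O5 and the ester oxygen. The ester oxygen is joined to a methylene group, and that methylene group to a secondary carbon carrying a hydroxy group and the methyl carbon C9. H9 is one of the three hydrogens on C9. Three atoms separate C9 from C1 along the chain: the secondary carbon, the methylene carbon and the ester oxygen. In this step the C9-H9 bond breaks, the O5-H9 bond forms, the C9-C1 bond forms, and C1-O5 drops to a single bond. At the saddle point C1, O5, H9 and C9 form a ring of four atoms. The product `O[C@H]1CO[C@H:1]([OH:5])[CH2:9]1` contains a new five-membered ring, closed by C9-C1, in which the former ester oxygen is the ring oxygen. C1 is now a hemiacetal carbon and a new stereocentre, bearing the hydroxy group made of O5 and the former H9, one hydrogen, the ring oxygen and C9. C9 is now a ring methylene carbon with two hydrogens. The two barriers told here count from the minimum at the reactant end of the path; in this class one molecule passes through the saddle point; all at B3LYP-D3(BJ)/def2-SVP, geometries and harmonic frequencies too, as an ideal gas at 298.15 K and 1 atm. Zero-point energy, thermal enthalpy and entropy all change on the way up; the first two changes, and minus the temperature times the third, make the electronic barrier a free energy of activation. A correction of -3.1 kcal/mol leads from this step's barrier of 88.7 kcal/mol in electronic energy to 85.6 kcal/mol in free energy. 96 of this class's steps give a median correction of -2.3 kcal/mol; their middle four fifths span -3.3 kcal/mol to -1.1 kcal/mol; the step told here lies inside that range. For a further step of the class: its electronic barrier less 2.3 kcal/mol, margin 1.2 kcal/mol: enough in at least four of five counted steps. The rule's answer for this step is 86.4 kcal/mol, the calculated barrier 85.6 kcal/mol; they part by 0.8 kcal/mol: inside the margin.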